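`CC(=O)[C:9]#[N+:1][O-:8].c1coc([C:2]#[N:6])n1`

An acetyl group stands directly on C9 in `CC(=O)[C:9]#[N+:1][O-:8]`, and an oxazole ring stands directly on C2 in `c1coc([C:2]#[N:6])n1`; the two combine to `CC(=O)[c:9]1[n:1][o:8][c:2](-c2ncco2)[n:6]1`. As drawn, from left to right, this step is a 1,3-dipolar cycloaddition of a nitrile oxide to a nitrile.

In the nitrile oxide, C9 is triply bonded to N1, which bears a formal positive charge, and N1 is singly bonded to O8, which bears a formal negative charge. The carbonyl carbon of the acetyl group is the neighbour of C9, and the methyl group lies one bond beyond it. In the nitrile, C2 is triply bonded to N6. C2 is attached to the oxazole at the ring carbon that lies between the ring oxygen and the ring nitrogen. The product is an oxadiazole, a five-membered ring holding one oxygen, two nitrogens and two carbons. Two bonds form: C9-N6 closes one side of the new ring, and O8-C2 closes the other. The two triple bonds are gone: C9-N1 and N6-C2 are each a ring bond in the product. The formal charges on N1 and O8 are gone as well.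

The comparison is of electronic energies in the gas phase; by reaction energy is meant the difference between the separate, relaxed molecules of the two sides; one set of geometries, optimised at B3LYP-D3(BJ)/def2-SVP, serves both levels. For this step the calculation gives a reaction energy of -55.3 kcal/mol at B3LYP-D3(BJ)/def2-SVP and of -50.1 kcal/mol at B3LYP-D3(BJ)/def2-TZVP: a shift of +5.2 kcal/mol. Over 66 counted steps of this class, the median shift is +5.7 kcal/mol, with eight of ten between +4.7 kcal/mol and +6.2 kcal/mol; among those counted, this step lies inside that span. With a further step of this class in hand, the class's rule gives its reaction energy at B3LYP-D3(BJ)/def2-TZVP as the one at B3LYP-D3(BJ)/def2-SVP plus 5.7 kcal/mol, with a margin of 1.0 kcal/mol, that span's farthest reach from its median; the margin is on the shift between the two levels alone, not on how accurate either level is. For this step the rule yields -55.3 kcal/mol plus 5.7 kcal/mol, that is -49.6 kcal/mol, where B3LYP-D3(BJ)/def2-TZVP gives -50.1 kcal/mol; 0.5 kcal/mol apart, inside the margin.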